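`CC[N:5]=[N+:8]=[N-:9].C[C:1](C)=[CH2:3]`

Bonds to make: N5-C1 forms and N9-C3 forms. Nothing breaks outright. As drawn, C1-C3 and N5-N8 each drop to a single bond in the product. The two reactants are the azide `CC[N:5]=[N+:8]=[N-:9]` and the alkene `C[C:1](C)=[CH2:3]`; the product is `CC[N:5]1[N:8]=[N:9][CH2:3][C:1]1(C)C`.

Reading the labels: N5 is the nitrogen that carries the ethyl group, N8 is the middle nitrogen with the formal positive charge, N9 is the terminal nitrogen with the formal negative charge. On the alkene, C1 carries the two methyl groups and C3 is the methylene end. So the substituted nitrogen joins the substituted carbon, and the terminal nitrogen joins the methylene end. At the saddle point the reacting atoms N5, N8, N9, C3 and C1 form a ring of five atoms.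

The saddle point and the minima on both sides were optimised at B3LYP-D3(BJ)/def2-SVP; each of the other levels is a single point on those geometries. Questions for myself: how high is the barrier at the level of the geometries, what is the reaction energy there, and what does each of the other levels make of both?

Convention for these notes: energies are given in electronic energy at B3LYP-D3(BJ)/def2-SVP in the gas phase, unless something else is named, and a barrier is counted from the separated molecules.

For the geometry's own level the calculation finds a 14.6 kcal/mol barrier in electronic energy above the separated molecules at B3LYP-D3(BJ)/def2-SVP in the gas phase. The reaction energy beside it is a -27.2 kcal/mol reaction energy in electronic energy between the separate, relaxed molecules of the two sides at B3LYP-D3(BJ)/def2-SVP in the gas phase.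

Now the version of this level that lacks the correction term in its name. Here I note a 21.9 kcal/mol barrier in electronic energy above the separated molecules at B3LYP/def2-SVP//B3LYP-D3(BJ)/def2-SVP in the gas phase. As a shift, in electronic energy in the gas phase, the change from B3LYP-D3(BJ)/def2-SVP to B3LYP/def2-SVP//B3LYP-D3(BJ)/def2-SVP raises the barrier, counted from the separated molecules, by 7.3 kcal/mol. The two sides are separated by a -19.9 kcal/mol reaction energy in electronic energy between the separate, relaxed molecules of the two sides at B3LYP/def2-SVP//B3LYP-D3(BJ)/def2-SVP in the gas phase.

Next name on my list, still in the same basis set. On the same geometries this level has a 14.6 kcal/mol barrier in electronic energy above the separated molecules at PBE0-D3(BJ)/def2-SVP//B3LYP-D3(BJ)/def2-SVP in the gas phase. Against the starting level, in electronic energy in the gas phase, the change from B3LYP-D3(BJ)/def2-SVP to PBE0-D3(BJ)/def2-SVP//B3LYP-D3(BJ)/def2-SVP moves the barrier, counted from the separated molecules, by 0.0 kcal/mol, which counts as about the same. For the product side this comes with a -34.8 kcal/mol reaction energy in electronic energy between the separate, relaxed molecules of the two sides at PBE0-D3(BJ)/def2-SVP//B3LYP-D3(BJ)/def2-SVP in the gas phase.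

Then the two levels with other basis sets. One of them has a 19.9 kcal/mol barrier in electronic energy above the separated molecules at ωB97X-D/6-311+G(d,p)//B3LYP-D3(BJ)/def2-SVP in the gas phase. Put as a shift, in electronic energy in the gas phase, the change from B3LYP-D3(BJ)/def2-SVP to ωB97X-D/6-311+G(d,p)//B3LYP-D3(BJ)/def2-SVP raises the barrier, counted from the separated molecules, by 5.3 kcal/mol. Its companion number is a -31.5 kcal/mol reaction energy in electronic energy between the separate, relaxed molecules of the two sides at ωB97X-D/6-311+G(d,p)//B3LYP-D3(BJ)/def2-SVP in the gas phase.

The remaining level returns a 23.5 kcal/mol barrier in electronic energy above the separated molecules at M06-2X/def2-TZVP//B3LYP-D3(BJ)/def2-SVP in the gas phase. Its reaction energy entry is a -27.5 kcal/mol reaction energy in electronic energy between the separate, relaxed molecules of the two sides at M06-2X/def2-TZVP//B3LYP-D3(BJ)/def2-SVP in the gas phase. For the barrier, in electronic energy in the gas phase, the change from B3LYP-D3(BJ)/def2-SVP to M06-2X/def2-TZVP//B3LYP-D3(BJ)/def2-SVP raises the barrier, counted from the separated molecules, by 8.9 kcal/mol.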